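A: Start with the drawn structure, `C[C@@H:3]1[CH2:9][C:6](=O)[O:1]1`. It is a four-membered ring made of O1, C3, C9 and C6. C3 carries a methyl group and a hydrogen, and it is bonded to the ring oxygen O1. C9 is a methylene between C3 and C6. C6 bears the carbonyl oxygen outside the ring.

B: And the products?

A: `[CH2:9]=[CH:3]C` and `O=[C:6]=[O:1]`. Two ring bonds go: C9-C6 breaks and C3-O1 breaks. The other two ring bonds stay and change character: C9-C3 rises to a double bond, and O1-C6 rises to a double bond as well. Written out whole, the step is `C[C@@H:3]1[CH2:9][C:6](=O)[O:1]1>>C[CH:3]=[CH2:9].O=[C:6]=[O:1]`.

B: One molecule in, two out, with a single saddle point between them. How high is that saddle point? And what exactly do we mean when we quote a height for it?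

A: A convention comes before any number. For what I quote, the level is ωB97M-V/def2-TZVP//B3LYP-D3(BJ)/def2-SVP in the gas phase and the energies are given in electronic energy, unless something else is named; a barrier is counted from the reactant at its lowest located minimum.

B: Then give it.

A: The calculation finds a 41.3 kcal/mol barrier in electronic energy above the reactant at its lowest located minimum at ωB97M-V/def2-TZVP//B3LYP-D3(BJ)/def2-SVP in the gas phase.

B: That counts from the best minimum of the lactone. What if one walks back from the saddle point along the path and counts from wherever that lands?

A: From that starting point one gets a 41.3 kcal/mol barrier in electronic energy above the minimum at the reactant end of the path at ωB97M-V/def2-TZVP//B3LYP-D3(BJ)/def2-SVP in the gas phase.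

B: Now the method. The geometries stay put; what do other levels make of the same three structures?

A: Side by side: with the saddle point and the minima on both sides kept as optimised at B3LYP-D3(BJ)/def2-SVP, the barrier in electronic energy above the reactant at its lowest located minimum in the gas phase comes to 37.1 kcal/mol at B3LYP-D3(BJ)/def2-SVP, 42.0 kcal/mol at PBE0-D3(BJ)/def2-SVP, 40.2 kcal/mol at ωB97X-D/6-311+G(d,p), 40.9 kcal/mol at ωB97X-D/def2-TZVP and 41.3 kcal/mol at ωB97M-V/def2-TZVP.

B: I prefer these as shifts against the level that made the geometry. Which way do they go?

A: For the first alternative, going from B3LYP-D3(BJ)/def2-SVP to PBE0-D3(BJ)/def2-SVP//B3LYP-D3(BJ)/def2-SVP, in electronic energy in the gas phase, raises the barrier, counted from the reactant at its lowest located minimum, by 4.8 kcal/mol.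

B: And the two range-separated entries that share a functional?

A: With the one basis, going from B3LYP-D3(BJ)/def2-SVP to ωB97X-D/6-311+G(d,p)//B3LYP-D3(BJ)/def2-SVP, in electronic energy in the gas phase, raises the barrier, counted from the reactant at its lowest located minimum, by 3.0 kcal/mol. With the other, going from B3LYP-D3(BJ)/def2-SVP to ωB97X-D/def2-TZVP//B3LYP-D3(BJ)/def2-SVP, in electronic energy in the gas phase, raises the barrier, counted from the reactant at its lowest located minimum, by 3.7 kcal/mol.

B: Last, the medium. What does a continuum around the molecule do to the barrier?

A: Take acetonitrile to begin with: going from the gas phase to a conductor-like polarizable continuum model of acetonitrile at B3LYP-D3(BJ)/def2-SVP, in electronic energy, lowers the barrier, counted from the reactant at its lowest located minimum, by 2.9 kcal/mol. In the second model of that solvent, going from the gas phase to the SMD (solvation model based on density) continuum model of acetonitrile at B3LYP-D3(BJ)/def2-SVP, in electronic energy, lowers the barrier, counted from the reactant at its lowest located minimum, by 2.6 kcal/mol.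

B: And toluene?

A: There, going from the gas phase to a conductor-like polarizable continuum model of toluene at B3LYP-D3(BJ)/def2-SVP, in electronic energy, lowers the barrier, counted from the reactant at its lowest located minimum, by 1.5 kcal/mol, while going from the gas phase to the SMD (solvation model based on density) continuum model of toluene at B3LYP-D3(BJ)/def2-SVP, in electronic energy, lowers the barrier, counted from the reactant at its lowest located minimum, by 1.2 kcal/mol.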